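`O=[C:6]=[C:3](OC(F)(F)F)OC(F)(F)F.FC(F)(F)[C:4]#[CH:9]>>O=[C:6]1[C:3](OC(F)(F)F)(OC(F)(F)F)[C:4](C(F)(F)F)=[CH:9]1`

`O=[C:6]=[C:3](F)F.FC(F)(F)[C:4]#[CH:9]>>O=[C:6]1[C:3](F)(F)[C:4](C(F)(F)F)=[CH:9]1`

The two reactions drawn here belong to one class: read from left to right, each is a [2+2] cycloaddition of a ketene with an alkyne to a cyclobutenone.

What stays the same in both reactions is the alkyne, a terminal one: C9 carries a hydrogen and C4 carries a trifluoromethyl group. The ketene core stays the same as well, with C6 as its central carbon, double-bonded to oxygen on one side and to C3 on the other. Both reactions make the same two new carbon-carbon bonds. C3-C4 forms between the end carbon of the ketene and the alkyne carbon that bears the trifluoromethyl group. C6-C9 forms between the central carbon of the ketene and the alkyne carbon that bears the hydrogen. C3-C6 drops to a single bond. C9-C4, a triple bond in the alkyne, stands as a double bond in the product. No two atoms bonded in the reactants come apart.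

The one thing changed is what C3 carries. In the trifluoromethoxy member, C3 bears two trifluoromethoxy groups, each joined through its oxygen. In the fluoro member, C3 bears two fluorine atoms. Either way, the changed group sits directly on a reacting atom, the one that takes up the new bond C3-C4. The product of each reaction is a cyclobutenone, a four-membered carbon ring with a ketone. In it, C3 is a ring carbon that still holds its two groups.

Both kinds of energy are computed on one set of geometries, optimised at B3LYP-D3(BJ)/def2-SVP, with the harmonic frequencies from there; which barrier is the lower is said only for gaps over 1.0 kcal/mol; every barrier below is computed at B3LYP-D3(BJ)/def2-SVP in the gas phase; a barrier means, for both members, the height above the separated molecules; a free energy here means 298.15 K and an ideal gas at 1 atm for every molecule; the free energy, unlike the electronic energy, counts that two separate molecules give up free motion to reach one saddle point.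

The trifluoromethoxy member's barrier stands at 14.9 kcal/mol and the fluoro member's at 8.3 kcal/mol in electronic energy; the gap is 6.6 kcal/mol, and the lower barrier is the fluoro member's.

The trifluoromethoxy member comes to a barrier of 25.5 kcal/mol in free energy, the fluoro member to one of 19.1 kcal/mol: the fluoro member has the lower barrier, by 6.4 kcal/mol.

With the change of the kind of energy the trifluoromethoxy member's barrier moves by +10.6 kcal/mol and the fluoro member's by +10.8 kcal/mol; the gap, the fluoro member's barrier less the trifluoromethoxy member's, goes from -6.6 kcal/mol to -6.4 kcal/mol: a move of 0.2 kcal/mol.

For the 66 pairs counted in this class, which 59 reactions make up, 11.6 kcal/mol is the median size of a barrier's move and 1.0 kcal/mol that of a gap's; eight of ten gaps move by 1.9 kcal/mol or less; where the gap is called in electronic energy, in 57 pairs, the order holds in free energy in 51, turns in none and is too close to call in 6; the count takes in this pair too.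

As for a further pair of this class, the estimate of the gap in free energy is the gap in electronic energy, to within 1.9 kcal/mol in eight cases of ten; a barrier by itself moves by 11.6 kcal/mol in the median, at least twice as far as a gap (1.0 kcal/mol); what is counted is what the change of the kind of energy does to a pair's gap, not the error of the harmonic treatment.

Here the gap moves by 0.2 kcal/mol, which is within the allowance of 1.9 kcal/mol; the fluoro member has the lower barrier in electronic energy and in free energy alike: the order holds.

How often such an estimate holds was counted on some computed cases of the class; for further cases it may hold less often.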